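Each of the two molecules carries at least one group on or next to a reacting carbon. In `CC[C:6]#[N+:4][CH2-:7]` the ethyl group sits on C6, which is drawn with a triple bond to N4. N4 bears a formal positive charge, and the terminal methylene carbon C7 on its other side bears a formal negative charge. In `C/[CH:1]=[CH:2]/[N+](=O)[O-]` the methyl group sits on C1 and the nitro group on C2, and these two carbons share a double bond. Both products are drawn with a five-membered ring that holds one nitrogen atom. C6 and C7 are the two carbons that must each bond to an alkene carbon, and there are two ways to pair them.

The nitro-bearing carbon at unsubstituted carbon path, `CC[C:6]#[N+:4][CH2-:7].C/[CH:1]=[CH:2]/[N+](=O)[O-]>>CC[C:6]1=[N:4][CH2:7][C@H:2]([N+](=O)[O-])[C@H:1]1C`, forms C6-C1 and C7-C2. Here C2 with its nitro group ends up bonded to the methylene carbon C7, and C1 with its methyl group is bonded to C6. The nitro-bearing carbon at substituted carbon path, `CC[C:6]#[N+:4][CH2-:7].C/[CH:1]=[CH:2]/[N+](=O)[O-]>>CC[C:6]1=[N:4][CH2:7][C@@H:1](C)[C@@H:2]1[N+](=O)[O-]`, forms C6-C2 and C7-C1. Here C2 with its nitro group is bonded to C6, the carbon that carries the ethyl group. On either path C1-C2 drops to a single bond and N4-C6 drops to a double bond.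

The forecaster reasoned that the anionic methylene carbon C7 would be the most nucleophilic end of the ylide, which is probably mistaken, as in a simple nitrile ylide that end is usually the nitrile carbon, here C6. It expected the alkene's accepting orbital to have its largest lobe on C1, the carbon remote from the nitro group. The forecaster thought that pairing C7 with C1 and C6 with C2 would place the developing negative charge next to the nitro group. From its premise about C7, the forecaster argued that the other pairing would place this charge poorly and invert the electronic match. The forecaster expected that the nitro-bearing carbon at substituted carbon path would have the lower barrier.

Unless the sentence names something else, read every energy as electronic energy at ωB97M-V/def2-TZVP on geometries from B3LYP-D3(BJ)/def2-SVP in the gas phase and every barrier as measured from the separated molecules. For the two barriers, the blind forecast that the nitro-bearing carbon at substituted carbon path would have the lower barrier does not hold: the barrier in electronic energy above the separated molecules at ωB97M-V/def2-TZVP//B3LYP-D3(BJ)/def2-SVP in the gas phase on the nitro-bearing carbon at unsubstituted carbon path, -2.0 kcal/mol, and that on the nitro-bearing carbon at substituted carbon path, -1.0 kcal/mol, are about the same.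

The saddle points come next, one path at a time. The bond orders are of Wiberg's kind, in the IAO basis, at B3LYP-D3(BJ)/def2-SVP. One optimised structure has lengths of 2.32 Å for C6-C1 and 2.86 Å for C7-C2 at the transition state of the nitro-bearing carbon at unsubstituted carbon path, together with a synchronicity of 0.61 at the transition state of the nitro-bearing carbon at unsubstituted carbon path. At this geometry, the two forming bonds have made 18% of their change in bond order on average at the transition state of the nitro-bearing carbon at unsubstituted carbon path. The rival structure has lengths of 2.55 Å for C6-C2 and 2.48 Å for C7-C1 at the transition state of the nitro-bearing carbon at substituted carbon path, together with a synchronicity of 0.69 at the transition state of the nitro-bearing carbon at substituted carbon path. At that geometry, the two forming bonds have made 18% of their change in bond order on average at the transition state of the nitro-bearing carbon at substituted carbon path.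

Both barriers count from the same separated molecules, which allows a direct comparison. The barrier in electronic energy above the separated molecules at ωB97M-V/def2-TZVP//B3LYP-D3(BJ)/def2-SVP in the gas phase of the nitro-bearing carbon at substituted carbon path and that of the nitro-bearing carbon at unsubstituted carbon path lie 1.0 kcal/mol apart, which counts as about the same. The nitro-bearing carbon at unsubstituted carbon path and the nitro-bearing carbon at substituted carbon path lie too close to name a winner.

What, then, sets the two saddle points apart? The first question is how far the forming bonds have come, and here the mean share of their change in bond order that the two forming bonds have made at the transition state of the nitro-bearing carbon at unsubstituted carbon path, 18%, and that at the transition state of the nitro-bearing carbon at substituted carbon path, 18%, are about the same. For the place of the saddle point along the path, the transition state is early in both paths. The balance between the two forming bonds is a separate question, and the calculation has the synchronicity at the transition state of the nitro-bearing carbon at substituted carbon path, 0.69, is larger than that at the transition state of the nitro-bearing carbon at unsubstituted carbon path, 0.61.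

The two products differ only in where the nitro and methyl groups stand on the ring, and their energies come next: the reaction energy in electronic energy between the separate, relaxed molecules of the two sides at ωB97M-V/def2-TZVP//B3LYP-D3(BJ)/def2-SVP in the gas phase on the nitro-bearing carbon at unsubstituted carbon path, -78.5 kcal/mol, and that on the nitro-bearing carbon at substituted carbon path, -77.7 kcal/mol, are about the same. A second comparison of the barriers remains: the barrier in electronic energy above the separated molecules at B3LYP-D3(BJ)/def2-SVP in the gas phase on the nitro-bearing carbon at unsubstituted carbon path, -5.5 kcal/mol, and that on the nitro-bearing carbon at substituted carbon path, -4.9 kcal/mol, are about the same.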